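What barrier does the calculation give for the step `N#C[C@@H:1]1[C:6](=O)[CH:3]=[C:9]1c1ccco1>>N#C/[CH:1]=[C:9](\c1ccco1)[CH:3]=[C:6]=O`, and what does that say for a next step of its class?

A cyano group and one hydrogen sit on C1, which is bonded to the carbonyl carbon C6 and to C9. A furan ring, attached through the carbon next to its oxygen, sits on C9, and C3, the other neighbour of C6, bears one hydrogen. The reactant `N#C[C@@H:1]1[C:6](=O)[CH:3]=[C:9]1c1ccco1` is a four-membered ring of C1, C6, C3 and C9, with C3-C9 drawn as its double bond and a stereocentre at C1. As drawn, from left to right, this step is an electrocyclic ring opening of a cyclobutenone to a vinylketene. The bond that breaks is C6-C1, and the four-membered ring opens there. The product is `N#C/[CH:1]=[C:9](/[CH:3]=[C:6]=O)c1ccco1`. C9-C1 rises to a double bond, with the cyano group on C1 and the furan ring on C9 drawn on the same side of it. C6-C3 rises to a double bond as well, and C6 now bears two double bonds, one to C3 and one to its oxygen. C3-C9 drops to a single bond.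

Gas phase, electronic energies, barriers from the minimum at the reactant end of the path; the geometries come from B3LYP-D3(BJ)/def2-SVP. Between B3LYP-D3(BJ)/def2-SVP and B3LYP-D3(BJ)/def2-TZVP this step's barrier moves by -1.2 kcal/mol: from 16.6 kcal/mol to 15.4 kcal/mol. The class's own record, 96 steps computed alike: a median move of -1.4 kcal/mol, eight of ten from -1.9 kcal/mol to -1.1 kcal/mol: this step lies inside that span. For a next step of this class computed alike, add the class's median to its barrier at B3LYP-D3(BJ)/def2-SVP and allow 0.5 kcal/mol either way for the barrier at B3LYP-D3(BJ)/def2-TZVP: the sum lay that near in eight of ten or more of the steps counted. If nothing is added, this step's barrier at B3LYP-D3(BJ)/def2-SVP is 1.2 kcal/mol off the one at B3LYP-D3(BJ)/def2-TZVP; the class's median added gives a sum of 15.2 kcal/mol, 0.2 kcal/mol away: within the allowance. The 96 steps counted include this step.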